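`O=[C:8]=[CH:7]Br.c1csc([CH:4]=[O:6])c1`

Bonds to make: C7-C4 forms and C8-O6 forms, two new single bonds in the same step. Bonds to give up: no pair of atoms comes apart here, but C7-C8 drops to a single bond and C4-O6 drops to a single bond. The whole thing with its labels, for later reference: `O=[C:8]=[CH:7]Br.c1csc([CH:4]=[O:6])c1>>O=[C:8]1[C@@H:7](Br)[C@@H:4](c2cccs2)[O:6]1`.

Now the two molecules. One is bromoketene, `O=[C:8]=[CH:7]Br`, a chain of two carbons with an oxygen at one end. C8 is the central atom of that chain, doubly bonded to its oxygen on one side and to C7 on the other, and it bears no hydrogen. C7 is the end carbon and bears one hydrogen and the bromine.

The other molecule is an aldehyde on a thiophene ring, `c1csc([CH:4]=[O:6])c1`. Thiophene is a five-membered ring of four carbons and one sulfur, and the aldehyde group hangs on a ring carbon right next to the sulfur. C4 is the aldehyde carbon: it bears one hydrogen and the thiophene ring, and it is doubly bonded to O6.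

The product is `O=[C:8]1[C@@H:7](Br)[C@@H:4](c2cccs2)[O:6]1`. It holds a new ring of four atoms, three carbons and one oxygen. Going round that ring, the order is C8, C7, C4, O6 and back to C8. C8 keeps its outer oxygen, doubly bonded, which makes it a ring carbonyl carbon. O6 is now the ring oxygen, standing between C4 and C8. C7 keeps the bromine and its hydrogen and lies next to the carbonyl carbon. C4 keeps the thiophene ring and its hydrogen and lies next to the ring oxygen. The bromine and the thiophene ring therefore end up on neighbouring ring carbons. Both C7 and C4 are stereocentres in the product, each drawn with a definite configuration. The thiophene ring comes through with the same atoms and bonds as in the aldehyde.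

As drawn, this reaction is a [2+2] cycloaddition of a ketene with a carbonyl compound to a beta-lactone; a card of that class is counted over 40 such reactions that we have computed ourselves, each with a path that joins its two ends; all of them pair a monosubstituted ketene with an aromatic aldehyde. At ωB97M-V/def2-TZVP//B3LYP-D3(BJ)/def2-SVP in the gas phase, all energies are electronic; a barrier counts from the separated molecules. From 12.4 kcal/mol to 24.0 kcal/mol run the middle eight tenths of the card's barriers; the median of all is 19.0 kcal/mol. Tried on its own members, each left out in turn, the median of the others misses the calculated barrier by 3.7 kcal/mol on the mean; 30% of these estimates lie within two kcal/mol. The card's estimate for this reaction, made without it, comes to 19.0 kcal/mol. The calculation gives a barrier of 20.6 kcal/mol. This barrier lies inside the span in which eight of ten of the card's barriers lie. The estimate came out 1.6 kcal/mol too low, a miss smaller than the card's mean error of 3.7 kcal/mol. At the saddle point, C7-C4 measures 2.45 Å to 2.60 Å in eight of ten of the card's reactions, 2.55 Å by the card's estimate and 2.54 Å in the calculation; C8-O6 measures 1.62 Å to 1.78 Å in eight of ten of the card's reactions, 1.70 Å by the card's estimate and 1.62 Å in the calculation. The saddle point is early, judged by how far the bond changes have come.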